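How far can the median of a class stand in for one of its members? I want to test that on one case. I start from the structures.

The reactant is `C[N:3]1C[C@H:2]1C#N`. I see a ring of three atoms: N3, C2 and a methylene carbon. N3 bears a methyl group. C2 bears a cyano group and the hydrogen H2. N3 and C2 are direct neighbours in that ring.

The product is `C[NH+:3]1C[C-:2]1C#N`. The ring is still there. The former H2 now sits on N3, and N3 is drawn with a positive formal charge. C2 is drawn with a negative formal charge. So one bond breaks and one bond forms. C2-H2 breaks. N3-H2 forms. The hydrogen moves from one atom to the atom next door, so the reacting atoms N3, C2 and H2 form a ring of three atoms at the transition state.

That is the whole event as drawn. Now I need a height for it, and a convention comes with that. For what comes next, barriers are counted from the minimum at the reactant end of the path; unless something else is named they are given in electronic energy, in the gas phase, at ωB97M-V/def2-TZVP//B3LYP-D3(BJ)/def2-SVP.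

How high is the climb for this hydrogen shift? The calculation gives a barrier of 73.2 kcal/mol in electronic energy above the minimum at the reactant end of the path at ωB97M-V/def2-TZVP//B3LYP-D3(BJ)/def2-SVP in the gas phase. And where does the path end? The product minimum comes with a reaction energy of 37.8 kcal/mol in electronic energy between the minima at the two ends of the path at ωB97M-V/def2-TZVP//B3LYP-D3(BJ)/def2-SVP in the gas phase. As for the place of the saddle point on the path, the transition state is central.

Now I put that result aside. What does the class offer to somebody who has only the drawings?

What makes these reactions one class: N3-H2 forms, and C2-H2 breaks; one reactant molecule; the data set of Grambow, Pattanaik and Green, computed anew at B3LYP-D3(BJ)/def2-SVP. Nothing else is shared by rule. The numbers of the class are counted over 52 of the reactions of this class from the data set of Grambow, Pattanaik and Green that we have computed anew, drawn by lot, each with a path of our own that joins its two ends.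

The anchor is a median barrier of the class of 69.9 kcal/mol in electronic energy above the minimum at the reactant end of the path. How wide is the spread around it? At one end stands a 10th-percentile barrier of the class of 63.2 kcal/mol. At the other end stands a 90th-percentile barrier of the class of 83.9 kcal/mol. For the energy between the ends of the path, the count yields a median reaction energy of the class of 50.1 kcal/mol in electronic energy.

What does the card say for my case, and how did that go? Here the class card's estimate of 69.8 kcal/mol for the barrier in electronic energy above the minimum at the reactant end of the path at ωB97M-V/def2-TZVP//B3LYP-D3(BJ)/def2-SVP in the gas phase, made without this reaction, came out 3.4 kcal/mol too low. What is the card's own record as an estimator? Counted over its reactions, it carries a mean absolute error of 6.9 kcal/mol for the card's own estimate of the barrier in electronic energy (the median of the other members), each member left out in turn.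

The lengths remain. I take the breaking bond and ask what the class has for it. The count finds a median C2-H2 length of 1.39 Å at the transition states of the class, and beside it a 10th-percentile C2-H2 length of 1.35 Å. For my reaction, the class card's estimate of 1.39 Å for C2-H2 at the transition state, made without this reaction, came out 0.05 Å too long. For the forming bond, the class card's estimate of 1.18 Å for N3-H2 at the transition state, made without this reaction, came out 0.05 Å too short. The optimised saddle point of this reaction itself has 1.23 Å for N3-H2 and 1.34 Å for C2-H2 at the transition state.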